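Start with me at the reactant end of the path, and take stock of what you have there. One partner is `Clc1ccccc1C[C:3]#[CH:8]`. It is a terminal alkyne: C3 and C8 share the triple bond, C8 carries the terminal hydrogen, and C3 carries a methylene group that links it to a benzene ring with a chlorine on the neighbouring ring carbon. The other partner is `C[B:9](Cl)[Cl:6]`. Its boron, B9, holds a methyl group and two chlorines, and Cl6 is the chlorine to keep in mind. Now write the whole step down, as drawn: `Clc1ccccc1C[C:3]#[CH:8].C[B:9](Cl)[Cl:6]>>C[B:9](Cl)/[C:3](Cc1ccccc1Cl)=[CH:8]\[Cl:6]`. The step drawn here, read from left to right, is a haloboration of an alkyne, boron and the halogen adding to one side over four centres.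

Compare the two sides of that drawing and you can read off what has to happen. C3-B9 forms. C8-Cl6 forms. B9-Cl6 breaks. That makes two new bonds and one lost, and the triple bond between C3 and C8 is drawn as a double bond on the right. The methyl group and the second chlorine stay on B9, and the ring keeps its chlorine. Three bonds to follow, and you follow them from the reactant end.

Two conventions for the walk. Energies are given in electronic energy at B3LYP-D3(BJ)/def2-SVP in the gas phase and a barrier is counted from the complex of the two partners, unless something else is named. And the bond orders are of Wiberg's kind, in the IAO basis.

Put your eye on B9, the atom that has to pick up C3 and let go of Cl6. In the calculation, once 1% of the stretch of the path in which the bonds change lies behind, the electronic energy at B3LYP-D3(BJ)/def2-SVP in the gas phase has come to 8.3 kcal/mol above the complex of the two partners; C3-B9 measures 2.53 Å (bond order 0.09), C8-Cl6 measures 2.93 Å (0.00), B9-Cl6 measures 1.79 Å (1.12).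

Now compare C3-B9 with the two bonds at Cl6. Do these bonds change together or one after the other? Along the path C3-B9 changes before C8-Cl6, and along the path B9-Cl6 lags behind C3-B9. Along the path C8-Cl6 and B9-Cl6 change together. At what point does each bond reach half of its change? C3-B9 reaches half of its change at 36% of the stretch of the path in which the bonds change, C8-Cl6 reaches half of its change at 58% of that stretch, and B9-Cl6 reaches half of its change at 60% of that stretch. The path runs in one stage.

Next, the top of the climb. Where does the transition state lie? The transition state is reached at 49% of the stretch of the path in which the bonds change. Turn to C3, C8, B9 and Cl6: once 49% of the stretch of the path in which the bonds change lies behind, the electronic energy at B3LYP-D3(BJ)/def2-SVP in the gas phase has come to 18.8 kcal/mol above the complex of the two partners; C3-B9 measures 1.69 Å (bond order 0.66), C8-Cl6 measures 2.43 Å (0.27), B9-Cl6 measures 1.97 Å (0.77). Which of the two new bonds has come further there? At the transition state, C8-Cl6 is less advanced than C3-B9. And the bond that breaks, B9-Cl6, set against C3-B9? At the transition state, B9-Cl6 is less advanced than C3-B9. How far have the three bonds moved as a group? The three forming and breaking bonds have made 44% of their change in bond order at the transition state, on average: by that measure (under 40% early, over 60% late) it is central; where it lies on the way, in per cent of the stretch, is another measure.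

How high is that saddle? The calculation gives a barrier of 18.8 kcal/mol above the complex of the two partners, in electronic energy at B3LYP-D3(BJ)/def2-SVP in the gas phase. Beside it stands a barrier of 21.3 kcal/mol above the complex of the two partners, in electronic energy at ωB97M-V/def2-TZVP//B3LYP-D3(BJ)/def2-SVP in the gas phase.

From the point at 49% of the stretch of the path in which the bonds change, the energy has 29.5 kcal/mol yet to fall to the minimum at the product end of the path. Next comes a reaction energy of -10.7 kcal/mol between the minima at the two ends of the path, in electronic energy at B3LYP-D3(BJ)/def2-SVP in the gas phase.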